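Study notes on one ring closure, forecast first. The forecaster could see the two structures, the bonds that change, the level, the medium and what was asked. It could see no number from the calculation.

Partner A is `[CH2:4]=[S+:3][O-:2]`, which bears O2, S3 and C4, and partner B is `[CH2:7]=[CH:9]C(=O)OC`, which bears C7 and C9. As drawn, C4 is double-bonded to S3, S3 is bonded to O2, and C7 is double-bonded to C9. O2 carries a formal negative charge and S3 a formal positive charge. The ester group stands on C9, and C7 is a methylene end. C4-C7 and O2-C9 form in the same step, and the product as drawn has a five-membered ring of O2, S3, C4, C7 and C9.

The forecaster reasoned that the ester group would make partner B electron poor and C7 its electrophilic end. It reasoned that C4 should be the more nucleophilic end of partner A. From this the forecaster concluded that C4-C7 should drive the approach and should be the more developed contact at the transition state. It thought that O2 would be a hard and weakly nucleophilic end. The forecaster reasoned that C9 would be the less electrophilic alkene carbon, so O2-C9 should trail C4-C7. The forecaster inferred one length for each of the two contacts from this. The forecaster reasoned that partner A would be a reactive dipole and that partner B would be a good acceptor. It inferred a value for the barrier from that, counted from the complex of the two partners. The forecaster concluded that the transition state should be early, since both forming bonds would still be long next to their final lengths and the ring closure should release energy.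

Now the calculation. Its saddle point is endo, with the ester carbonyl group s-cis to the C7-C9 double bond and the reacting atoms in a ring of five atoms. The optimised structure has a C4-C7 distance of 2.06 Å at the transition state. The forecast of 2.15 Å for C4-C7 was 0.09 Å too long, which counts as a hit. The other contact comes in at an O2-C9 distance of 2.47 Å. On this distance, the forecast of 2.45 Å for O2-C9 was 0.02 Å too short, which counts as a hit. For scale, the product end of the path has a C4-C7 distance of 1.54 Å at the product end of the path and an O2-C9 distance of 1.41 Å.

By bond order is meant the Wiberg bond order in the IAO basis, by charge the IAO charge, at B3LYP-D3(BJ)/def2-SVP. How far have the two new bonds come at the saddle point? The forming contacts stand at a bond order of 0.48 for C4-C7 at the transition state and a bond order of 0.20 for O2-C9. C4-C7 has made 47% of its change in bond order, and O2-C9 has made 20% of its change in bond order. On average the two forming bonds stand at 33% of their change in bond order. The blind forecast that the transition state would be early holds: the saddle point is early. Along the path the bonds change in one stage, with a synchronicity of 0.60 at the transition state. Inside the partners, the same structure has a bond order of 1.31 for C4-S3 at the transition state, a bond order of 1.48 for C7-C9 and a bond order of 1.22 for S3-O2.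

Charges on the four atoms of the new bonds come next, each read at the reactant end and then at the saddle point. For C4 the path runs from a charge of -0.56 e on C4 at the reactant end of the path to a charge of -0.44 e on C4 at the transition state. For O2 it runs from a charge of -0.78 e on O2 at the reactant end of the path to a charge of -0.71 e on O2 at the transition state. On the other side, C7 goes from a charge of -0.24 e on C7 at the reactant end of the path to a charge of -0.25 e on C7 at the transition state. C9 goes from a charge of -0.18 e on C9 at the reactant end of the path to a charge of -0.14 e on C9 at the transition state. For each molecule as a whole, the calculation has a net charge of 0.00 e on partner A at the transition state and a net charge of 0.00 e on partner B at the transition state.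

Energies from here on. Barriers are counted from the complex of the two partners; unless something else is named they are given in electronic energy, in the gas phase, at ωB97M-V/def2-TZVP//B3LYP-D3(BJ)/def2-SVP. Orbital levels open this part: partner A has the HOMO of partner A at -7.3 eV at B3LYP-D3(BJ)/def2-SVP and the LUMO of partner A at -2.3 eV at B3LYP-D3(BJ)/def2-SVP. For partner B the same pair is the HOMO of partner B at -7.6 eV at B3LYP-D3(BJ)/def2-SVP and the LUMO of partner B at -1.4 eV at B3LYP-D3(BJ)/def2-SVP. Across the two partners, the gap from the HOMO of partner B to the LUMO of partner A at B3LYP-D3(BJ)/def2-SVP, 5.3 eV, is smaller than the gap from the HOMO of partner A to the LUMO of partner B at B3LYP-D3(BJ)/def2-SVP, 5.8 eV.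

What does the ring closure release between its end points? The calculation has a reaction energy in electronic energy between the minima at the two ends of the path at ωB97M-V/def2-TZVP//B3LYP-D3(BJ)/def2-SVP in the gas phase that comes to -29.3 kcal/mol. How is the climb to the saddle point built up? For the separated molecules, the 13.4 kcal/mol of electronic energy to distort partner A, the 8.2 kcal/mol of electronic energy to distort partner B and the electronic interaction energy of -17.9 kcal/mol between them add up to the barrier of 3.7 kcal/mol in electronic energy above the separated molecules at B3LYP-D3(BJ)/def2-SVP in the gas phase. Within that balance, the electronic distortion energy of partner B at B3LYP-D3(BJ)/def2-SVP in the gas phase, 8.2 kcal/mol, is smaller than that of partner A, 13.4 kcal/mol.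

That leaves the number this step is really about. For the climb from the complex, the calculation arrives at a barrier in electronic energy above the complex of the two partners at ωB97M-V/def2-TZVP//B3LYP-D3(BJ)/def2-SVP in the gas phase that comes to 20.4 kcal/mol. The blind forecast of 13.0 kcal/mol for the barrier in electronic energy above the complex of the two partners at ωB97M-V/def2-TZVP//B3LYP-D3(BJ)/def2-SVP in the gas phase was 7.4 kcal/mol too low.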